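`C[C:5]([CH-:10][N+:8](c1cccnc1)=[CH2:7])=[C:6](C)[CH3:4]>>C/[C:5](=[CH:10]/[N:8](c1cccnc1)[CH3:7])[C:6](C)=[CH2:4]`

`CC[N+:8](=[CH2:7])[CH-:10][C:5](C)=[C:6](C)[CH3:4]>>CC[N:8]([CH3:7])/[CH:10]=[C:5](/C)[C:6](C)=[CH2:4]`

Read from left to right, both reactions drawn here are of one class: each is a [1,6] shift of hydrogen from a methyl group, cis to the dipole on the far carbon of the vinyl group, to the methylene end of a vinyl azomethine ylide, giving an N-methyl-1-aminodiene.

What stays the same in the 3-pyridyl member and the ethyl member is the chain of atoms that reacts. Each reactant is a vinyl azomethine ylide, drawn with a positive charge on N8 and a negative charge on C10. N8 is joined to C10 and, by a double bond, to the methylene carbon C7. C10 is joined to C5, which bears a methyl group and is doubly bonded to C6. C6 bears two methyl groups, and one of them, C4, holds the migrating hydrogen H4. In both members H4-C4 breaks and H4-C7 forms. As drawn, C4-C6 and C5-C10 each rise to a double bond, while C6-C5 and N8-C7 each drop to a single bond.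

The one group that is changed stands on N8: a 3-pyridyl group in the 3-pyridyl member, an ethyl group in the ethyl member. N8 is bonded directly to C7, the atom that receives H4, and the changed group sits next to that atom, one atom away. Each product is a neutral amine. Its N8 carries the new methyl group C7, the changed group and C10, and a diene runs from C10 through C5 and C6 to the methylene carbon C4.

The barriers are given in electronic energy, all of them at B3LYP-D3(BJ)/def2-SVP; two barriers that lie 1.0 kcal/mol or less apart count as too close to call; the zero of both barriers is the reactant at its lowest located minimum; both media use one set of geometries, optimised in the gas phase.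

The barriers in the gas phase are 2.3 kcal/mol for the 3-pyridyl member and 3.4 kcal/mol for the ethyl member: the 3-pyridyl member has the lower barrier, by 1.1 kcal/mol.

The 3-pyridyl member comes to a barrier of 2.2 kcal/mol in a conductor-like polarizable continuum model of acetonitrile, the ethyl member to one of 3.7 kcal/mol, a gap of 1.5 kcal/mol with the 3-pyridyl member as the lower.

Set against the gas phase, the conductor-like model of acetonitrile moves the 3-pyridyl member's barrier by -0.1 kcal/mol and the ethyl member's by +0.3 kcal/mol; taken as the ethyl member's barrier less the 3-pyridyl member's, the gap is +1.1 kcal/mol in the gas phase and +1.5 kcal/mol in the conductor-like model of acetonitrile, a move of 0.4 kcal/mol.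

Over 80 counted pairs, made of 81 reactions of this class, barriers move by 0.4 kcal/mol in the median, gaps by 0.3 kcal/mol, each taken without its sign; in eight of ten pairs the gap moves by 0.5 kcal/mol at most; of the 42 pairs whose gap is called in the gas phase, the order in the conductor-like model of acetonitrile is the same in 40, the reverse in none and too close to call in 2; this pair is among those counted.

For a further pair of this class, carry the gap over from the gas phase to the conductor-like model of acetonitrile unchanged and allow 0.5 kcal/mol, which covers eight cases of ten; against a gap's 0.3 kcal/mol, a barrier's own median move is 0.4 kcal/mol: more, but not twice as much; what is counted is what the change of medium does to a pair's gap, not the error of the continuum model.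

For this pair the gap's move is 0.4 kcal/mol: within the 0.5 kcal/mol that covers eight cases of ten; the 3-pyridyl member has the lower barrier in the gas phase and in the conductor-like model of acetonitrile alike: the order holds.

How often such an estimate holds was counted on some computed cases of the class; for further cases it may hold less often.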